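What could the forecaster see, and what stayed hidden from it? It had the drawn structures and the list of bonds that change. Its view ended at the drawing, and the calculation's numbers lay beyond it. The step as drawn is `C[C:7](CO)=[CH2:3].N#Cc1cccc([C:9](=[O:1])[O:5][OH:8])c1>>C[C@@:7]1(CO)[CH2:3][O:8]1.N#Cc1cccc([C:9]([OH:1])=[O:5])c1`. As drawn, from left to right, this step is an epoxidation of an alkene by a peracid (the Prilezhaev reaction). Here partner A is `[CH2:3]=[C:7](C)CO`, which bears C3 and C7, and partner B is `N#Cc1cccc([C:9](=[O:1])[O:5][OH:8])c1`, which bears O1, H8, O5, O8 and C9.

What can be read off the drawing with certainty? On the left, C3 and C7 share a double bond, and C7 bears a methyl group and a hydroxymethyl group. O8 stands at the end of a peroxide unit, bonded to O5 and to H8, while O5 is bonded to C9, which also carries O1 as its carbonyl oxygen. A cyano group stands meta to that carbonyl carbon on the ring. One product holds a three-membered ring. To reach the right side, C3-O8 and C7-O8 form, O8-O5 breaks, O8-H8 breaks and H8-O1 forms. In the same step, C3-C7 drops to a single bond, O5-C9 rises to a double bond and C9-O1 drops to a single bond.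

What did the forecaster make of this? The forecaster judged the alkene to be moderately electron rich. The forecaster thought the cyano group would make the peracid a better electrophile. It reasoned that the free hydroxyl group might lower the barrier somewhat through a contact with the peracid. The forecaster concluded with one figure for the barrier. The transition state should be early, with the carbon-oxygen bonds to the alkene still long. The proton transfer was expected to trail. H8 should stay essentially bonded to O8, and the new contact to O1 should stay weak. The peroxide bond should be stretched and still unbroken. It guessed a definite length for O8-H8 and another for H8-O1.

What has to be established before any of this can be tested? The path itself comes first. The optimised saddle point has a single imaginary frequency of 397i cm-1, and the path has a single stage.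

Where does the migrating hydrogen stand at that point? Its bond to O8 begins with an O8-H8 distance of 0.99 Å at the reactant end of the path, and the saddle point has an O8-H8 distance of 1.01 Å at the transition state. The forecast of 1.01 Å for O8-H8 turned out exactly right, which counts as a hit. On the receiving side, the path ends with an H8-O1 distance of 1.00 Å at the product end of the path, and the saddle point has an H8-O1 distance of 1.65 Å at the transition state. The forecast of 1.62 Å for H8-O1 turned out 0.03 Å too short, which counts as a hit.

And the heavy atoms? The peroxide bond has an O8-O5 distance of 1.43 Å at the reactant end of the path and an O8-O5 distance of 1.81 Å at the transition state. Toward the alkene, C7-O8 at the transition state, 2.24 Å, is longer than C3-O8, 2.08 Å.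

Distances alone leave open how far each bond has come, and that question needs a scale. Bond orders are Wiberg bond orders in the IAO basis and charges are IAO charges, at B3LYP-D3(BJ)/def2-SVP. Toward the alkene, the bond order of C3-O8 at the transition state, 0.31, is larger than that of C7-O8, 0.20. At the oxygen that is delivered, the bond order of O8-H8 at the transition state, 0.72, is larger than that of O8-O5, 0.54. As a share of the whole change, O8-O5 stands at 45% of its change in bond order at the transition state, and C3-O8 stands at 33% of its change in bond order. Then the hydrogen: H8-O1 stands at 13% of its change in bond order, and O8-H8 stands at 7% of its change in bond order. Across all of them, the several forming and breaking bonds have made 24% of their change in bond order on average. The blind forecast that the transition state would be early holds: this is an early transition state.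

What about the sequence along the path? Along the path O8-H8 lags behind O8-O5, and along the path H8-O1 and O8-H8 change together.

Does charge pass between the two molecules? Partner A has given up 0.34 e of charge at the transition state, and partner B has taken up 0.34 e of charge at the transition state. Which pair of frontier orbitals lies closer? The gap from the HOMO of partner B to the LUMO of partner A at B3LYP-D3(BJ)/def2-SVP, 8.3 eV, is larger than the gap from the HOMO of partner A to the LUMO of partner B at B3LYP-D3(BJ)/def2-SVP, 4.4 eV.

What remains is the energy, and that needs a convention. What follows is electronic energy at ωB97M-V/def2-TZVP on geometries from B3LYP-D3(BJ)/def2-SVP in the gas phase, with each barrier counted from the separated molecules, wherever nothing else is named. The step as a whole comes with a reaction energy of -54.9 kcal/mol between the separate, relaxed molecules of the two sides, in electronic energy at ωB97M-V/def2-TZVP//B3LYP-D3(BJ)/def2-SVP in the gas phase.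

What does reaching the saddle point cost each molecule, and what comes back from their contact? The 1.3 kcal/mol of electronic energy to distort partner A, the 24.7 kcal/mol of electronic energy to distort partner B and the electronic interaction energy of -21.3 kcal/mol between them add up to the barrier of 4.7 kcal/mol in electronic energy above the separated molecules at B3LYP-D3(BJ)/def2-SVP in the gas phase.

Does the surrounding medium alter that height? The barrier, counted from the separated molecules, rises by 1.1 kcal/mol on the way from the gas phase into the SMD (solvation model based on density) continuum model of acetonitrile, at B3LYP-D3(BJ)/def2-SVP, in electronic energy. For the other continuum, the barrier, counted from the separated molecules, moves by 0.6 kcal/mol on the way from the gas phase into the SMD (solvation model based on density) continuum model of toluene, at B3LYP-D3(BJ)/def2-SVP, in electronic energy: the two values count as about the same.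

How high, then, is the barrier, and how firm is any one figure for it? With the saddle point and the minima on both sides kept as optimised at B3LYP-D3(BJ)/def2-SVP, the barrier in electronic energy above the separated molecules in the gas phase comes to 4.7 kcal/mol at B3LYP-D3(BJ)/def2-SVP, 17.5 kcal/mol at M06-2X/6-31G(d), 21.0 kcal/mol at M06-2X/def2-TZVP, 11.0 kcal/mol at PBE0-D3(BJ)/def2-TZVP and 17.0 kcal/mol at ωB97M-V/def2-TZVP. The blind forecast of 14.5 kcal/mol for the barrier in electronic energy above the separated molecules at ωB97M-V/def2-TZVP//B3LYP-D3(BJ)/def2-SVP in the gas phase turned out 2.5 kcal/mol too low.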